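`CC(C)/[CH:9]=[N+:3](/C)[CH2-:8].Cl[C:4]#[CH:6]`

Notes to self, for when I come back to this one. Reading the drawing: C9 carries an isopropyl group and one hydrogen and is double-bonded to N3. N3 also bears a methyl group and the formal positive charge, and it is joined to C8, a methylene end with the formal negative charge. In the partner, C4 bears the chlorine, C6 bears a hydrogen, and a triple bond joins the two. Written out, with labels on the reacting atoms, the step is `CC(C)/[CH:9]=[N+:3](/C)[CH2-:8].Cl[C:4]#[CH:6]>>CC(C)[C@@H:9]1[N:3](C)[CH2:8][CH:6]=[C:4]1Cl`. As drawn, from left to right, this step is a 1,3-dipolar cycloaddition of an azomethine ylide to an alkyne.

Now what has to change. Two bonds form: C9-C4 and C8-C6. C9-N3 drops to a single bond. C4-C6 is triple on the left and double on the right as drawn. The product has a five-membered ring holding the nitrogen. Walking round that ring from N3 gives C8, C6, C4, C9 and back to N3. C4 keeps its chlorine and sits next to C9 with its isopropyl group, while C6 keeps its hydrogen and sits next to C8. The formal charges on N3 and C8 are gone on the right side, and C9 is drawn with a set configuration in the product.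

Open for me: where the transition state sits on the path, how high the barrier is, and how far the two new bonds have come there. Conventions for everything below: the level is B3LYP-D3(BJ)/def2-SVP in the gas phase, the energies are given in electronic energy and a barrier is counted from the complex of the two partners, unless something else is named. By bond order is meant the Wiberg bond order in the IAO basis, by charge the IAO charge.

Where does the transition state lie? The transition state comes at 19% of the stretch of the path in which the bonds change. The path runs in one stage. How high is the barrier? The calculation finds a barrier that comes to 2.9 kcal/mol above the complex of the two partners, in electronic energy at B3LYP-D3(BJ)/def2-SVP in the gas phase. Right beside it stands a barrier that comes to 4.5 kcal/mol above the complex of the two partners, in electronic energy at ωB97M-V/def2-TZVP//B3LYP-D3(BJ)/def2-SVP in the gas phase. How far have the two forming bonds come at the transition state? Early or late is judged here by the bond orders: on average the two forming bonds have come 15% of their way at the transition state (early under 40%, late over 60%), which makes it early; the place on the way, in per cent of the stretch, is a second measure.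

Next, the atoms to watch are C9, C4, C8 and C6: once 25% of the stretch of the path in which the bonds change lies behind, the electronic energy at B3LYP-D3(BJ)/def2-SVP in the gas phase has come to 2.6 kcal/mol above the complex of the two partners; C9-C4 measures 2.48 Å (bond order 0.22), C8-C6 measures 2.59 Å (0.22). Then C9-C4 and C8-C6 again: once 100% of that stretch lies behind, the energy has come to -73.7 kcal/mol; C9-C4 measures 1.58 Å (bond order 0.95), C8-C6 measures 1.60 Å (0.97). The path goes on beyond the point at 100% of that stretch: the energy there is still 11.3 kcal/mol above the minimum at the product end of the path. The calculation gives a reaction energy of -85.0 kcal/mol between the minima at the two ends of the path, in electronic energy at B3LYP-D3(BJ)/def2-SVP in the gas phase.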